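The bonds to be made and broken are named by the reaction `Cl/[CH:9]=[CH:8]/[CH2:7][SiH3:2]>>Cl[C@@H:9]([SiH3:2])[CH:8]=[CH2:7]`: Si2-C9 forms and Si2-C7 breaks. The step drawn here, read from left to right, is a 1,3-silyl shift of an allylsilane. The reactant is an open chain of three carbon atoms, C7, C8 and C9, with a silyl group at one end and a chlorine atom at the other. C7 is a saturated methylene carbon: it carries two hydrogen atoms, the silicon atom Si2 and C8. Si2 carries three hydrogen atoms besides its bond to C7. C8 carries one hydrogen atom and is joined to C9 by the one double bond of the reactant. C9 carries one hydrogen atom and the chlorine atom. That double bond is drawn with the E configuration, the chlorine atom on C9 and the carbon C7 on C8 standing on opposite sides of it. The reactant as drawn has no ring and no stereocentre. Four bonds change in the step, and all of them lie among Si2, C7, C8 and C9. Besides the two bonds to silicon, C7-C8 rises to a double bond and C8-C9 drops to a single bond. The chlorine atom stays on C9, the three hydrogen atoms stay on Si2, and each carbon of the chain keeps its hydrogen atoms. In the product, C7 is a terminal methylene carbon bearing its two hydrogen atoms and the new double bond to C8. C9 is now saturated and bears chlorine, silicon, hydrogen and C8, four different substituents, which makes it a stereocentre, drawn as a single enantiomer. In this class one molecule passes through the saddle point; level, geometries and harmonic frequencies: B3LYP-D3(BJ)/def2-SVP, gas phase; both barriers count from the reactant at its lowest located minimum. Added here is the change in zero-point energy, the energy that a molecule's vibrations keep even at absolute zero. The barrier goes from 52.1 kcal/mol in electronic energy to 51.0 kcal/mol with zero-point energy: by -1.1 kcal/mol. Four in five of 145 counted reactions of the class show a correction from -1.3 kcal/mol to -0.9 kcal/mol, median -1.1 kcal/mol. A margin of 0.2 kcal/mol around the electronic barrier less 1.1 kcal/mol took in at least four in five of these reactions: keep it for a further reaction. Here: 51.0 kcal/mol with the median correction, 51.0 kcal/mol by the calculation: 0.0 kcal/mol apart, inside the margin.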